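Bonds to make and break, read off `C[C:8]#[N+:6][CH-:3]/[C:1](C)=[N:5]/c1cccc(F)c1>>C[c:8]1[n:6][cH:3][c:1](C)[n:5]1-c1cccc(F)c1`: C8-N5 has to be made, and no bond is broken outright. As drawn, from left to right, this step is a ring closure of a C-imidoyl nitrile ylide to an imidazole.

Note to self on the reactant: it is an open chain of five heavy atoms in a row, C8, N6, C3, C1, N5, and its two ends are not yet joined. C8 is the nitrile carbon. It carries a methyl group and is triple-bonded to N6. N6 bears the formal plus charge and has C3 as its other neighbour. C3 bears one hydrogen and the formal minus charge, and a single bond joins it to C1. C1 carries another methyl group and is double-bonded to N5. N5 carries the aryl group, a phenyl ring with a fluorine meta to the point of attachment. So the whole substituent list on the chain is short: methyl on C8, hydrogen on C3, methyl on C1, aryl on N5, and nothing on N6.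

Now the product. C8-N5 forms, and that new bond closes a five-membered ring, the imidazole, which holds all five chain atoms. Writing that ring with localised bonds, C8-N6 drops to a double bond, C3-C1 rises to a double bond, and C1-N5 drops to a single bond. Both formal charges are gone. C8 now sits between the two nitrogens with its methyl group, and N5 bears the aryl group as a ring nitrogen with three bonds to carbon.

Geometries from B3LYP-D3(BJ)/def2-SVP; on them electronic energies in the gas phase, barriers from the reactant at its lowest located minimum. From B3LYP-D3(BJ)/def2-SVP to B3LYP-D3(BJ)/def2-TZVP this step's barrier goes from 1.5 kcal/mol to 1.9 kcal/mol: by +0.4 kcal/mol. The 40 steps of its class computed alike show +0.4 kcal/mol in the median for that change, eight of ten between -0.1 kcal/mol and +0.7 kcal/mol: this step lies inside that span. The class's median move, +0.4 kcal/mol, is small: what counts on a next step of this class computed alike is the allowance: the barrier at B3LYP-D3(BJ)/def2-SVP with the median added came within 0.5 kcal/mol of the barrier at B3LYP-D3(BJ)/def2-TZVP in eight of ten or more of these steps. For this step too the sum came within the allowance: 1.9 kcal/mol, 0.0 kcal/mol from its barrier at B3LYP-D3(BJ)/def2-TZVP; taken as it is, the barrier at B3LYP-D3(BJ)/def2-SVP misses that at B3LYP-D3(BJ)/def2-TZVP by 0.4 kcal/mol; this step is one of the 40 steps counted.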